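I look at the drawing first: `CCc1ccc[n:2][c:6]1[N:7]=[N+:4]=[N-:8]>>CCc1ccc[n:2]2[c:6]1[n:7][n:4][n:8]2`. C6 carries the azide group through N7. The ring nitrogen N2 stands on one side of C6. The ethyl group sits on the ring carbon at the other side. N8 is the open end of the azide. N2-N8 is the new bond. Nothing is marked as breaking. The product has a five-membered ring fused to a six-membered ring.

The step drawn here, read from left to right, is an azide-tetrazole ring closure.

Now the forecast, before any number. The forecaster reasoned that the ethyl group would turn the azide chain toward N2. It thought that the reactive form would then be the lowest minimum. It reasoned that the barrier would come mainly from bending the azide and reorganising the pi system. For the end of the step, the forecaster argued that the new bond and the tetrazole ring would be set against the lost azide bonding and a weakened pyridine ring. It expected these effects to almost cancel, with the product side ending lower.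

I need a convention before I go on: unless something else is named, an energy here is an electronic energy at ωB97M-V/def2-TZVP on geometries from B3LYP-D3(BJ)/def2-SVP in the gas phase, and a barrier is counted from the reactant at its lowest located minimum. I commit to the bare climb first. The calculation arrives at a barrier in electronic energy above the reactant at its lowest located minimum at ωB97M-V/def2-TZVP//B3LYP-D3(BJ)/def2-SVP in the gas phase that comes to 19.3 kcal/mol. The blind forecast of 22.0 kcal/mol for the barrier in electronic energy above the reactant at its lowest located minimum at ωB97M-V/def2-TZVP//B3LYP-D3(BJ)/def2-SVP in the gas phase came out 2.7 kcal/mol too high.

Now I walk through the other kinds of energy, one at a time. The first stop is a barrier in electronic energy with zero-point energy above the reactant at its lowest located minimum at ωB97M-V/def2-TZVP//B3LYP-D3(BJ)/def2-SVP in the gas phase that comes to 18.8 kcal/mol. The second is a barrier in enthalpy above the reactant at its lowest located minimum at ωB97M-V/def2-TZVP//B3LYP-D3(BJ)/def2-SVP in the gas phase that comes to 18.2 kcal/mol. The third is a barrier in free energy (harmonic, 1 atm) above the reactant at its lowest located minimum at ωB97M-V/def2-TZVP//B3LYP-D3(BJ)/def2-SVP in the gas phase that comes to 19.7 kcal/mol. With the low modes treated differently, I reach a barrier in free energy (low modes after Grimme, 1 atm) above the reactant at its lowest located minimum at ωB97M-V/def2-TZVP//B3LYP-D3(BJ)/def2-SVP in the gas phase that comes to 19.5 kcal/mol.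

The reference changes next. The standard state of a dissolved species is a concentration of a mole per litre. On that reference I write down a barrier in free energy (harmonic, 1 M) above the reactant at its lowest located minimum at ωB97M-V/def2-TZVP//B3LYP-D3(BJ)/def2-SVP in the gas phase that comes to 19.7 kcal/mol. With the low modes treated as before, I land on a barrier in free energy (low modes after Grimme, 1 M) above the reactant at its lowest located minimum at ωB97M-V/def2-TZVP//B3LYP-D3(BJ)/def2-SVP in the gas phase that comes to 19.5 kcal/mol.

Where does the count start? I note a barrier in electronic energy above the minimum at the reactant end of the path at ωB97M-V/def2-TZVP//B3LYP-D3(BJ)/def2-SVP in the gas phase that comes to 19.3 kcal/mol.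

Now I follow the step to its end. The calculation closes the path with a reaction energy in electronic energy between the minima at the two ends of the path at ωB97M-V/def2-TZVP//B3LYP-D3(BJ)/def2-SVP in the gas phase that comes to -6.1 kcal/mol. The geometry calculation itself carries a reaction energy in electronic energy between the minima at the two ends of the path at B3LYP-D3(BJ)/def2-SVP in the gas phase that comes to -0.3 kcal/mol. For the relaxed species I take a reaction energy in electronic energy between the separate, relaxed molecules of the two sides at ωB97M-V/def2-TZVP//B3LYP-D3(BJ)/def2-SVP in the gas phase that comes to -6.1 kcal/mol. As to the balance of the step, the blind forecast of -5.0 kcal/mol for the reaction energy in electronic energy between the separate, relaxed molecules of the two sides at ωB97M-V/def2-TZVP//B3LYP-D3(BJ)/def2-SVP in the gas phase came out 1.1 kcal/mol too high, which counts as a hit.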